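Start with the groups on and next to the reacting atoms in `O=[C:7]1[CH2:8][C:1](c2cccc(Cl)c2)=[C:2](Cl)[CH2:5][O:9]1>>O=[C:7]=[O:9].Clc1cccc([C:1](=[CH2:8])[C:2](Cl)=[CH2:5])c1`. As drawn, from left to right, this step is a retro-hetero-Diels-Alder loss of carbon dioxide from a 3,6-dihydro-2-pyranone to a diene. What does C7 carry? It is the carbonyl carbon of the ring, with its exocyclic oxygen, and you find it joined to the ring oxygen O9 and to the methylene carbon C8. A second methylene carbon, C5, stands on the other side of O9. C8 and C5 each carry two hydrogens and nothing else. And the ring double bond? It lies between C1 and C2, with C8 bonded to C1 and C5 bonded to C2. C1 bears a phenyl ring with a chlorine in its meta position, and C2 bears a chlorine of its own. Count round and you have a six-membered ring: C7, C8, C1, C2, C5, O9. Which bonds must break? Two of them, C8-C7 and C5-O9. What leaves the ring? C7 and O9 depart with the exocyclic oxygen as carbon dioxide, and in that small molecule O9-C7 rises to a double bond. What about the four carbons left behind? They form the diene: C8-C1 rises to a double bond, C2-C5 rises to a double bond, and C1-C2 drops to a single bond. You now have methylene ends at C8 and C5. Nothing was optimised in a solvent model: the gas-phase geometries are kept, and the energy in such a model is computed on them as they are; barriers are told in electronic energy, at B3LYP-D3(BJ)/def2-SVP; as its zero a barrier has the reactant at its lowest located minimum. In the gas phase this step's barrier is 39.4 kcal/mol; in a conductor-like polarizable continuum model of toluene it is 38.5 kcal/mol: a change of -0.9 kcal/mol. Taking the 493 counted steps of the class together, the same change of medium shifts the barrier by -1.2 kcal/mol in the median, and by -2.2 kcal/mol to -0.4 kcal/mol in eight of ten; this step, itself counted, lies within that span. If a further step of this class is in question, its barrier in the gas phase less 1.2 kcal/mol stands for the one in the conductor-like model of toluene, plus or minus 1.0 kcal/mol, the farthest that the span runs from its median; the margin takes up the spread of the shift: how near a continuum model comes to a real solvent is another matter; with 1.0 kcal/mol of margin on 1.2 kcal/mol, eight cases of ten share the sign of the shift, while its size runs from -2.2 kcal/mol to -0.4 kcal/mol. Worked through for this step, 39.4 kcal/mol less 1.2 kcal/mol equals 38.2 kcal/mol, while the conductor-like model of toluene gives 38.5 kcal/mol, a distance of 0.3 kcal/mol, inside the margin; without the 1.2 kcal/mol of the rule the gap is 0.9 kcal/mol.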